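Let us write the reaction across the board and read off what has to change: `C[NH:8][N:6](C)[CH:9]=O>>C/[N:8]=[N:6]/C.O=[CH2:9]`. C9-H8 forms, N8-H8 breaks and N6-C9 breaks, while N6-N8 rises to a double bond. N8 carries a methyl group and H8; N6 carries a methyl group and C9. C9 keeps its oxygen and its own hydrogen, and H8 joins them there. One molecule goes in and two come out, `C/[N:8]=[N:6]/C` and `[CH2:9]=O`. All of these changes belong to the same step, and at the saddle point the reacting atoms H8, N8, N6 and C9 form a ring of four atoms.

That saddle point and the minima on both sides were optimised at B3LYP-D3(BJ)/def2-SVP; every other level we use is a single point on those geometries. How high is the barrier for this step? How far does that number differ from one level to the next? And what is the reaction energy at each level?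

We agree on one thing at the outset: what follows is electronic energy at B3LYP-D3(BJ)/def2-SVP in the gas phase wherever nothing else is named, with each barrier counted from the minimum at the reactant end of the path.

Now the shifts, taken in the order that the names of the levels suggest. We begin with B3LYP/def2-SVP. Going from B3LYP-D3(BJ)/def2-SVP to B3LYP/def2-SVP//B3LYP-D3(BJ)/def2-SVP, in electronic energy in the gas phase, moves the barrier, counted from the minimum at the reactant end of the path, by 0.1 kcal/mol, which counts as about the same. The second shift takes us to the remaining level on our list. Going from B3LYP-D3(BJ)/def2-SVP to M06-2X/def2-TZVP//B3LYP-D3(BJ)/def2-SVP, in electronic energy in the gas phase, raises the barrier, counted from the minimum at the reactant end of the path, by 4.5 kcal/mol.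

With the shifts on the board, we write down the barriers themselves, in the same order, starting from the level of the geometry. The calculation gives a 92.2 kcal/mol barrier in electronic energy above the minimum at the reactant end of the path at B3LYP-D3(BJ)/def2-SVP in the gas phase. Next on the board, as computed, comes a 92.3 kcal/mol barrier in electronic energy above the minimum at the reactant end of the path at B3LYP/def2-SVP//B3LYP-D3(BJ)/def2-SVP in the gas phase. The computed entry that closes the list is a 96.7 kcal/mol barrier in electronic energy above the minimum at the reactant end of the path at M06-2X/def2-TZVP//B3LYP-D3(BJ)/def2-SVP in the gas phase.

Now we turn to the two ends of the path, keeping the same order of levels. For these two ends we compute a reaction energy of 36.1 kcal/mol in electronic energy between the minima at the two ends of the path at B3LYP-D3(BJ)/def2-SVP in the gas phase. Beside it we write a reaction energy of 33.8 kcal/mol in electronic energy between the minima at the two ends of the path at B3LYP/def2-SVP//B3LYP-D3(BJ)/def2-SVP in the gas phase. Our list closes with a reaction energy of 35.8 kcal/mol in electronic energy between the minima at the two ends of the path at M06-2X/def2-TZVP//B3LYP-D3(BJ)/def2-SVP in the gas phase.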